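Which bonds have to be made here, and which have to be broken, in this reaction: `Cl[C:6]#[N+:2][O-:7].CN(C)[C:8]#[N:3]>>CN(C)[c:8]1[o:7][n:2][c:6](Cl)[n:3]1`? The step drawn here, read from left to right, is a 1,3-dipolar cycloaddition of a nitrile oxide to a nitrile.

Take the two molecules in turn. In `[O-:7][N+:2]#[C:6]Cl` you have a chain of three atoms, C6, N2 and O7. C6 carries a chlorine atom and a triple bond to N2. N2 carries a formal plus charge and a single bond to O7, and O7 carries a formal minus charge and nothing else. In `CN(C)[C:8]#[N:3]`, dimethylcyanamide, C8 carries a dimethylamino group, attached through its nitrogen, and a triple bond to N3. N3 is the end of the molecule and bears no other group.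

So what has to be made? Two bonds form. C6-N3 is a new bond from the carbon end of the nitrile oxide to the nitrogen of the cyano group. O7-C8 is a new bond from the oxygen end of the nitrile oxide to the carbon of the cyano group.

And what has to be broken? As drawn, no bond breaks outright, and every atom keeps the neighbours it had. C6-N2 drops to a double bond. N3-C8 drops to a double bond. O7 stays attached to N2, with a single line between them on both sides of the arrow.

What do you find in `CN(C)[c:8]1[n:3][c:6](Cl)[n:2][o:7]1` that is new? It has a five-membered ring of O7, N2, C6, N3 and C8, closed by the two new bonds, and it is drawn with no formal charges. C6 now bears the chlorine atom, N2 and N3; C8 bears the dimethylamino group, N3 and O7.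

Both barriers count from the separated molecules, at B3LYP-D3(BJ)/def2-SVP, with geometries and harmonic frequencies of that level, as ideal gases at 298.15 K and 1 atm each; in this class two molecules meet at the saddle point. A Gibbs free energy of activation adds to the electronic barrier the changes in zero-point energy, thermal enthalpy and, times minus the temperature, entropy. In electronic energy 5.4 kcal/mol, in free energy 18.8 kcal/mol: this reaction's correction comes to +13.4 kcal/mol. By itself the entropy term is +13.6 kcal/mol: two molecules that moved freely are one unit at the saddle point, and that motion is now vibration. Four in five of 56 counted reactions of the class show a correction from +11.7 kcal/mol to +13.6 kcal/mol, median +12.7 kcal/mol; here it lies inside that range. For a further reaction of the class: its electronic barrier plus 12.7 kcal/mol, margin 1.0 kcal/mol: enough in at least four of five counted reactions. Here: 5.4 kcal/mol plus 12.7 kcal/mol makes 18.1 kcal/mol, against 18.8 kcal/mol computed: 0.7 kcal/mol apart, inside the margin.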